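The dimethoxymethyl member is drawn as `[CH3:5][OH:9].COC(OC)C(C)(C)[CH:1]=[O:3]>>[CH2:5]=[O:9].COC(OC)C(C)(C)[CH2:1][OH:3]`, and the 2-pyridyl member as `[CH3:5][OH:9].CC(C)(c1ccccn1)[CH:1]=[O:3]>>[CH2:5]=[O:9].CC(C)(c1ccccn1)[CH2:1][OH:3]`. As drawn, from left to right, either reaction is an uncatalysed transfer of two hydrogens from an alcohol to a carbonyl group.

Both reactions start from the same hydrogen source, methanol, whose carbon C5 bears H5 and whose oxygen O9 bears H9. Both also have an aldehyde group with carbon C1 and oxygen O3, and in each reaction this group is attached to a carbon that also carries two methyl groups. Two bonds form, H5-C1 and H9-O3, and two break, H5-C5 and O9-H9. C5-O9 rises to a double bond and C1-O3 drops to a single bond. The one group that is changed stands on the carbon next to C1, an atom that gains a bond, and the group itself is bonded to no reacting atom. In the dimethoxymethyl member this group is a carbon bearing one hydrogen and two methoxy groups. In the 2-pyridyl member it is a six-membered ring of five carbons and one nitrogen, joined through the ring carbon beside the nitrogen. The products of both reactions are formaldehyde, built from C5 and O9, and an alcohol in which C1 bears the former H5 and O3 bears the former H9.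

The barriers are given at B3LYP-D3(BJ)/def2-SVP, in the gas phase, all of them; both kinds of energy are computed on one set of geometries, optimised at B3LYP-D3(BJ)/def2-SVP, with the harmonic frequencies from there; which barrier is the lower is said only for gaps over 1.0 kcal/mol; for either member a barrier is the height above the separated molecules; 298.15 K and 1 atm, ideal gas, are the conditions of the free energies; the free energy, unlike the electronic energy, counts that two separate molecules give up free motion to reach one saddle point. The dimethoxymethyl member comes to a barrier of 18.9 kcal/mol in electronic energy, the 2-pyridyl member to one of 19.7 kcal/mol, a gap of 0.8 kcal/mol: too close to call. In free energy the calculation gives 31.0 kcal/mol for the dimethoxymethyl member and 29.8 kcal/mol for the 2-pyridyl member; between the two lies a gap of 1.2 kcal/mol, the 2-pyridyl member being the lower. Going from electronic energy to free energy, the barrier of the dimethoxymethyl member moves by +12.1 kcal/mol, that of the 2-pyridyl member by +10.1 kcal/mol; taken as the 2-pyridyl member's barrier less the dimethoxymethyl member's, the gap is +0.8 kcal/mol in electronic energy and -1.2 kcal/mol in free energy, a move of 2.0 kcal/mol. For the 250 pairs counted in this class, which 226 reactions make up, barriers move by 9.8 kcal/mol in the median, gaps by 0.5 kcal/mol, each taken without its sign; in eight of ten pairs the gap moves by 0.9 kcal/mol at most; among the 136 pairs with a called gap in electronic energy the order is the same in free energy for 110, the other way round for none and too close to call for 26; this pair is one of those counted. Where a further pair of the class comes in, the gap in free energy is estimated as the gap in electronic energy, plus or minus 0.9 kcal/mol in eight cases of ten; the barriers themselves move at least twice as far: 9.8 kcal/mol in the median against 0.5 kcal/mol; these numbers are on the change of the kind of energy alone, not on how true the harmonic treatment is. This pair's gap moves by 2.0 kcal/mol, beyond the allowance of 0.9 kcal/mol; the order of the two is too close to call in electronic energy and called in free energy, with the 2-pyridyl member the lower.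

How often such an estimate holds was counted on some computed cases of the class; for further cases it may hold less often.

On the same geometries the more reliable ωB97M-V/def2-TZVP gives electronic barriers of 29.1 kcal/mol for the dimethoxymethyl member and 28.7 kcal/mol for the 2-pyridyl member.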